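Which groups sit on or next to the reacting atoms in `COC(=O)[C:1]#[N+:4][S-:6].CCO[C:8]1=[CH:9]CCC1>>CCO[C@@:8]12CCC[C@@H:9]1[S:6][N:4]=[C:1]2C(=O)OC`? On the left, C1 carries a methyl ester group, and a linear chain runs from C1 through N4 to S6, with a formal plus charge on N4 and a formal minus charge on S6. In the partner, C8 carries an ethoxy group, C9 carries one hydrogen, and a double bond joins C8 to C9.

The step drawn here, read from left to right, is a 1,3-dipolar cycloaddition of a nitrile sulfide to an alkene.

What is the skeleton of the alkene? It is a five-membered carbon ring. Three methylene groups link C9 back to C8.

Which bonds are new on the product side? C1-C8 is a new bond, and S6-C9 is a new bond.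

Which bonds are gone? No pair of bonded atoms comes apart. C1-N4, drawn triple on the left, is drawn double on the right, and C8-C9 drops to a single bond.

What is the product? It is a neutral molecule with no formal charges, and it holds two five-membered rings. The new ring contains C1, C8, C9, S6 and N4, with a single bond between S6 and N4. The carbon ring shares C8-C9 with it.

What surrounds the reacting atoms on the right? C1 has the ester group, C8 and N4 as neighbours. C8 has four neighbours: the ethoxy oxygen, C1, C9 and a methylene carbon. C9 has S6, C8, a methylene carbon and its hydrogen. C8 and C9 are both drawn as stereocentres.

Reaction energies are differences between the separate, relaxed molecules of the two sides; one set of geometries, optimised at B3LYP-D3(BJ)/def2-SVP, serves both levels; all energies are electronic energies in the gas phase.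

At B3LYP-D3(BJ)/def2-SVP this step's reaction energy is -46.1 kcal/mol; at B3LYP-D3(BJ)/def2-TZVP it is -42.3 kcal/mol; that is a shift of +3.8 kcal/mol.

For this class (792 counted steps), the shift has a median of +3.6 kcal/mol, eight of ten from +2.7 kcal/mol to +4.7 kcal/mol; this step is among those counted and lies inside that span.

With a further step of this class in hand, its reaction energy at B3LYP-D3(BJ)/def2-SVP plus 3.6 kcal/mol stands for the one at B3LYP-D3(BJ)/def2-TZVP, allowing 1.1 kcal/mol (how far the span above reaches from its median); such a margin covers the move from one level to the other and says nothing of the error left at the second.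

Applied to this step, the rule turns -46.1 kcal/mol into -42.5 kcal/mol (plus 3.6 kcal/mol); at B3LYP-D3(BJ)/def2-TZVP the calculation gives -42.3 kcal/mol, 0.2 kcal/mol away, inside the margin. With the geometries unchanged, a better level, ωB97M-V/def2-TZVP, gives this step a reaction energy of -55.1 kcal/mol.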